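`C[C:6](/[CH:8]=[CH:5]/c1cc(F)cc(F)c1)=[N+:4]=[N-:1]`

Question: how high is the barrier of the step below, and how far does that number differ from one level of theory to another?

C6 carries a methyl group and is double-bonded to N4, which in turn carries the terminal nitrogen N1; N4 bears the positive formal charge and N1 the negative one. C6 is also joined to C8, and C8 is double-bonded to C5, which bears a hydrogen and the difluorophenyl group. The step as drawn is `C[C:6](/[CH:8]=[CH:5]/c1cc(F)cc(F)c1)=[N+:4]=[N-:1]>>C[C:6]1=[CH:8][C@@H:5](c2cc(F)cc(F)c2)[N:1]=[N:4]1`. As drawn, from left to right, this step is a 1,5-electrocyclisation of a vinyldiazo compound to a 3H-pyrazole. On the product side C5 is joined to N1, so a five-membered ring closes through C6, C8, C5, N1 and N4. The bond that forms is C5-N1. As drawn, C8-C6 rises to a double bond and C5-C8 and C6-N4 drop to single bonds, and C5 becomes a stereocentre.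

The saddle point and the minima on both sides were optimised at B3LYP-D3(BJ)/def2-SVP in gas phase, and every other level here is a single point on those structures. How high is the saddle point above the reactant end of the path? How much does that number depend on the level? Unless something else is named, an energy here is an electronic energy at B3LYP-D3(BJ)/def2-SVP in the gas phase and a barrier is counted from the minimum at the reactant end of the path.

The shifts come first. B3LYP/6-31G(d) shares its functional name with the geometry's own level and carries another basis set. Set against B3LYP-D3(BJ)/def2-SVP, B3LYP/6-31G(d)//B3LYP-D3(BJ)/def2-SVP lowers the barrier, counted from the minimum at the reactant end of the path, by 1.1 kcal/mol (this shift includes the effect of dropping the dispersion correction); both barriers are in electronic energy in the gas phase. Next, PBE0-D3(BJ)/def2-SVP keeps the basis set of the geometry's own level and changes the functional. Set against B3LYP-D3(BJ)/def2-SVP, PBE0-D3(BJ)/def2-SVP//B3LYP-D3(BJ)/def2-SVP moves the barrier, counted from the minimum at the reactant end of the path, by 0.2 kcal/mol: the two values count as about the same; both barriers are in electronic energy in the gas phase. Then ωB97M-V/def2-TZVP changes both the functional and the basis set. Set against B3LYP-D3(BJ)/def2-SVP, ωB97M-V/def2-TZVP//B3LYP-D3(BJ)/def2-SVP moves the barrier, counted from the minimum at the reactant end of the path, by 0.3 kcal/mol: the two values count as about the same; both barriers are in electronic energy in the gas phase.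

Now the barriers themselves, in the same order. Level after level on the same structures (the saddle point and the minima on both sides, from B3LYP-D3(BJ)/def2-SVP), the barrier in electronic energy above the minimum at the reactant end of the path in the gas phase reads 22.4 kcal/mol at B3LYP-D3(BJ)/def2-SVP, 21.3 kcal/mol at B3LYP/6-31G(d), 22.6 kcal/mol at PBE0-D3(BJ)/def2-SVP and 22.7 kcal/mol at ωB97M-V/def2-TZVP.

What separates the two ends of the path? The reaction energies are taken in the same order of levels. The geometry's own level comes to a -2.0 kcal/mol reaction energy at B3LYP-D3(BJ)/def2-SVP in the gas phase, in electronic energy, between the minima at the two ends of the path. The next entry is a -4.3 kcal/mol reaction energy at B3LYP/6-31G(d)//B3LYP-D3(BJ)/def2-SVP in the gas phase, in electronic energy, between the minima at the two ends of the path. Then stands a -6.5 kcal/mol reaction energy at PBE0-D3(BJ)/def2-SVP//B3LYP-D3(BJ)/def2-SVP in the gas phase, in electronic energy, between the minima at the two ends of the path. The closing entry is a -12.3 kcal/mol reaction energy at ωB97M-V/def2-TZVP//B3LYP-D3(BJ)/def2-SVP in the gas phase, in electronic energy, between the minima at the two ends of the path.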